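Bonds to make and break in `C/[N:1]=[N+:6](\C)[N-:7]C(=O)C(F)(F)F.CC[C:2]#[CH:5]>>CC[C:2]1=[CH:5][N:1](C)[N:6](C)[N:7]1C(=O)C(F)(F)F`: N1-C5 and N7-C2 are the two new bonds, and none is drawn as breaking outright. N1-N6 drops to a single bond. C5-C2 drops to a double bond. The three nitrogens form a chain, N1, N6, N7. N1 and N6 each carry a methyl group, N7 carries the trifluoroacetyl group, and the formal charges are plus on N6 and minus on N7. In the alkyne, C2 carries the ethyl group and C5 carries the hydrogen. The drawn product has a five-membered ring made of C2, C5, N1, N6 and N7.

As drawn, from left to right, this step is a 1,3-dipolar cycloaddition of an azimine to an alkyne.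

At the saddle point the reacting atoms form a ring of five atoms. That saddle point and the minima on both sides were optimised at B3LYP-D3(BJ)/def2-SVP in the gas phase, and every other level in these notes is a single point on those geometries. Open questions for later me: how high is the barrier at the optimisation level? What number does each single point give for this one saddle point? What happens to the reaction energy? And how far, and which way, does each barrier lie from the optimisation level's value?

What follows is electronic energy at B3LYP-D3(BJ)/def2-SVP in the gas phase wherever nothing else is named, with each barrier counted from the separated molecules. The calculation assigns this saddle point a barrier in electronic energy above the separated molecules at B3LYP-D3(BJ)/def2-SVP in the gas phase that comes to 5.4 kcal/mol. Staying with the basis set of the optimisation, the first single point gives a barrier in electronic energy above the separated molecules at B3LYP/def2-SVP//B3LYP-D3(BJ)/def2-SVP in the gas phase that comes to 14.0 kcal/mol. With the basis set swapped, the next single point arrives at a barrier in electronic energy above the separated molecules at B3LYP-D3(BJ)/6-31G(d)//B3LYP-D3(BJ)/def2-SVP in the gas phase that comes to 4.5 kcal/mol. Keeping that basis set and taking a new name for the method, the third single point stands at a barrier in electronic energy above the separated molecules at M06-2X/6-31G(d)//B3LYP-D3(BJ)/def2-SVP in the gas phase that comes to 7.7 kcal/mol. The last single point is a barrier in electronic energy above the separated molecules at PBE0-D3(BJ)/def2-TZVP//B3LYP-D3(BJ)/def2-SVP in the gas phase that comes to 10.0 kcal/mol.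

Now the two ends of the step, separated molecules against product. The optimisation level has a reaction energy of -65.9 kcal/mol in electronic energy between the separate, relaxed molecules of the two sides at B3LYP-D3(BJ)/def2-SVP in the gas phase. In the order used for the barriers, the single points return a reaction energy of -56.8 kcal/mol in electronic energy between the separate, relaxed molecules of the two sides at B3LYP/def2-SVP//B3LYP-D3(BJ)/def2-SVP in the gas phase and a reaction energy of -65.1 kcal/mol in electronic energy between the separate, relaxed molecules of the two sides at B3LYP-D3(BJ)/6-31G(d)//B3LYP-D3(BJ)/def2-SVP in the gas phase. The remaining two give a reaction energy of -69.3 kcal/mol in electronic energy between the separate, relaxed molecules of the two sides at M06-2X/6-31G(d)//B3LYP-D3(BJ)/def2-SVP in the gas phase and a reaction energy of -63.7 kcal/mol in electronic energy between the separate, relaxed molecules of the two sides at PBE0-D3(BJ)/def2-TZVP//B3LYP-D3(BJ)/def2-SVP in the gas phase.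

Now the gaps between the barriers, taken in that order again. The dispersion term has its own entry: at B3LYP-D3(BJ)/def2-SVP, in electronic energy, the D3(BJ) dispersion term lowers the barrier, counted from the separated molecules, by 8.6 kcal/mol. The basis-set swap comes next: set against B3LYP-D3(BJ)/def2-SVP, B3LYP-D3(BJ)/6-31G(d)//B3LYP-D3(BJ)/def2-SVP moves the barrier, counted from the separated molecules, by 0.9 kcal/mol, which counts as about the same, both in electronic energy in the gas phase. For the third single point, set against B3LYP-D3(BJ)/def2-SVP, M06-2X/6-31G(d)//B3LYP-D3(BJ)/def2-SVP raises the barrier, counted from the separated molecules, by 2.4 kcal/mol, both in electronic energy in the gas phase. And for the last single point, set against B3LYP-D3(BJ)/def2-SVP, PBE0-D3(BJ)/def2-TZVP//B3LYP-D3(BJ)/def2-SVP raises the barrier, counted from the separated molecules, by 4.6 kcal/mol, both in electronic energy in the gas phase.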